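The structures in `CC/[CH:2]=[N+:6](/C)[O-:9].CC/[CH:7]=[CH:4]/C>>CC[C@@H:2]1[N:6](C)[O:9][C@H:4](C)[C@H:7]1CC` carry their substituents on the reacting atoms themselves. C2 bears an ethyl group and one hydrogen and is joined by a double bond to N6. N6 bears a methyl group, carries the formal positive charge and is joined by a single bond to O9, which carries the formal negative charge. N6 thus stands in the middle of a chain of three atoms, and the two ends of that chain, C2 and O9, are the atoms that take up new bonds. In the other molecule, C7 bears an ethyl group and one hydrogen, C4 bears a methyl group and one hydrogen, and a double bond joins C7 to C4. As drawn, from left to right, this step is a 1,3-dipolar cycloaddition of a nitrone to an alkene.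

The product, `CC[C@@H:7]1[C@@H:4](C)[O:9][N:6](C)[C@H:2]1CC`, shows what has to change. C2 meets C7, and O9 meets C4: C2-C7 forms and O9-C4 forms, so two new bonds join the two molecules. C2-N6 drops to a single bond, and C7-C4 drops to a single bond. The product holds a ring of five atoms, running C2, N6, O9, C4, C7 and back to C2. The ethyl groups stay on C2 and C7, and the methyl groups stay on N6 and C4. O9 is bonded to N6 and C4, and neither N6 nor O9 carries a formal charge in the product. The transition state of this step is exo, with the methyl group on C4 as the reference group.

Energies and bond orders now enter the account. Unless the sentence names something else, read every energy as electronic energy at B3LYP-D3(BJ)/def2-SVP in the gas phase and every barrier as measured from the complex of the two partners. Bond orders are Wiberg bond orders in the IAO basis and charges are IAO charges. C2-C7 and O9-C4 are the two distances to read along the path. At 26% of the stretch of the path in which the bonds change, the electronic energy at B3LYP-D3(BJ)/def2-SVP in the gas phase is 13.2 kcal/mol above the complex of the two partners, with C2-C7 at 2.43 Å (bond order 0.15), O9-C4 at 2.37 Å (0.14). Where does the transition state lie? The transition state comes at 48% of the stretch of the path in which the bonds change. How high is the barrier there? The calculation gives a 17.1 kcal/mol barrier at B3LYP-D3(BJ)/def2-SVP in the gas phase, in electronic energy, above the complex of the two partners. Beside it stands a 20.8 kcal/mol barrier at ωB97M-V/def2-TZVP//B3LYP-D3(BJ)/def2-SVP in the gas phase, in electronic energy, above the complex of the two partners. How far have the two forming bonds changed at that point? The two forming bonds have made 38% of their change in bond order at the transition state, on average: by that measure (under 40% early, over 60% late) it is early; where it lies on the way, in per cent of the stretch, is another measure. The path has a single stage.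

Past the transition state, C2-C7 and O9-C4 are again the distances to read. At 74% of the stretch of the path in which the bonds change, the electronic energy at B3LYP-D3(BJ)/def2-SVP in the gas phase is 6.8 kcal/mol above the complex of the two partners, with C2-C7 at 1.82 Å (bond order 0.78), O9-C4 at 1.89 Å (0.64). The path goes on beyond the point at 74% of that stretch: the energy there is still 29.4 kcal/mol above the minimum at the product end of the path. The whole step comes out with a reaction energy of -22.6 kcal/mol at B3LYP-D3(BJ)/def2-SVP in the gas phase, in electronic energy, between the minima at the two ends of the path.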